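`F[C@H:8]([CH2:2][CH:5]=[CH2:7])[CH:9]=[CH2:6]`

Two sigma bonds define this step: C7-C6 forms and C2-C8 breaks. In the reactant `F[C@H:8]([CH2:2][CH:5]=[CH2:7])[CH:9]=[CH2:6]` the fluorine-bearing carbon C8 is bonded to the methylene C2 and to the vinyl carbon C9, and the two terminal alkene carbons, C7 and C6, stand at the outer ends of the chain. In the same step C5-C2 rises to a double bond and C8-C9 rises to a double bond, while C7-C5 drops to a single bond and C9-C6 drops to a single bond. The product is `F/[CH:8]=[CH:9]/[CH2:6][CH2:7][CH:5]=[CH2:2]`, in which the fluorine stands on an alkene carbon. At the saddle point the six reacting atoms C8, C2, C5, C7, C6 and C9 form a ring, and its shape is a boat.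

The saddle point and the minima on both sides were optimised at B3LYP-D3(BJ)/def2-SVP in the gas phase, and every other level is a single point on those geometries. How high is the barrier, and how does the number move when the level changes? What does the reaction energy come to at each level? For the convention, energies are given in electronic energy at B3LYP-D3(BJ)/def2-SVP in the gas phase, unless something else is named, and a barrier is counted from the reactant at its lowest located minimum.

The calculation gives the barriers in one line: on the geometries optimised at B3LYP-D3(BJ)/def2-SVP, the saddle point's and those of the minima on both sides, the barrier in electronic energy above the reactant at its lowest located minimum in the gas phase comes to 41.3 kcal/mol at B3LYP-D3(BJ)/def2-TZVP, 50.1 kcal/mol at ωB97M-V/def2-SVP and 41.8 kcal/mol at B3LYP-D3(BJ)/def2-SVP.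

The reaction energies come next. At the geometry's own level the calculation gives a reaction energy of 0.8 kcal/mol in electronic energy between the separate, relaxed molecules of the two sides at B3LYP-D3(BJ)/def2-SVP in the gas phase. With the second basis set it gives a reaction energy of 0.8 kcal/mol in electronic energy between the separate, relaxed molecules of the two sides at B3LYP-D3(BJ)/def2-TZVP//B3LYP-D3(BJ)/def2-SVP in the gas phase. With the second functional it gives a reaction energy of 1.3 kcal/mol in electronic energy between the separate, relaxed molecules of the two sides at ωB97M-V/def2-SVP//B3LYP-D3(BJ)/def2-SVP in the gas phase.

Then the shifts of the barrier, in the same order of levels. For the basis set, going from B3LYP-D3(BJ)/def2-SVP to B3LYP-D3(BJ)/def2-TZVP//B3LYP-D3(BJ)/def2-SVP, in electronic energy in the gas phase, moves the barrier, counted from the reactant at its lowest located minimum, by 0.5 kcal/mol, which counts as about the same. For the functional, going from B3LYP-D3(BJ)/def2-SVP to ωB97M-V/def2-SVP//B3LYP-D3(BJ)/def2-SVP, in electronic energy in the gas phase, raises the barrier, counted from the reactant at its lowest located minimum, by 8.3 kcal/mol.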